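I start with the ring of five atoms in which the bonds change, and I read its atoms off the reaction as drawn: `C/[N+:8]([O-:2])=[CH:1]/c1cccs1.[CH:5]#[CH:9]>>C[N:8]1[O:2][CH:9]=[CH:5][C@H:1]1c1cccs1`. C1, N8 and O2 make a chain of three atoms in one partner. C1 carries the thiophene ring, N8 carries the methyl group and the formal positive charge, and O2 carries the formal negative charge. C5 and C9 are the two carbons of the triple bond. C1-C5 forms. O2-C9 forms. The ring closes there. C1-N8 drops to a single bond. C5-C9 is drawn triple on the left and double on the right.

The step drawn here, read from left to right, is a 1,3-dipolar cycloaddition of a nitrone to an alkyne.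

Now my questions. How high is the barrier of this step? Which energy do I mean when I say barrier? What happens to the number when the kind of energy, the level or the medium changes?

I fix my convention: the level is ωB97M-V/def2-TZVP//B3LYP-D3(BJ)/def2-SVP in the gas phase, the energies are given in electronic energy and a barrier is counted from the complex of the two partners, unless something else is named. For this saddle point the calculation gives a barrier of 22.4 kcal/mol above the complex of the two partners, in electronic energy at ωB97M-V/def2-TZVP//B3LYP-D3(BJ)/def2-SVP in the gas phase.

I go through the kinds of energy one at a time. Zero-point energy is the vibrational energy that every structure keeps even in its lowest vibrational state. That term brings me to a barrier of 22.7 kcal/mol above the complex of the two partners, in electronic energy with zero-point energy at ωB97M-V/def2-TZVP//B3LYP-D3(BJ)/def2-SVP in the gas phase. Enthalpy is the next kind, and I write down a barrier of 21.5 kcal/mol above the complex of the two partners, in enthalpy at ωB97M-V/def2-TZVP//B3LYP-D3(BJ)/def2-SVP in the gas phase. Free energy comes next, and I get a barrier of 25.7 kcal/mol above the complex of the two partners, in free energy (harmonic, 1 atm) at ωB97M-V/def2-TZVP//B3LYP-D3(BJ)/def2-SVP in the gas phase. The low modes are the next switch, and here I have a barrier of 24.6 kcal/mol above the complex of the two partners, in free energy (low modes after Grimme, 1 atm) at ωB97M-V/def2-TZVP//B3LYP-D3(BJ)/def2-SVP in the gas phase. The standard state is the final switch. The harmonic treatment now stands at a barrier of 25.7 kcal/mol above the complex of the two partners, in free energy (harmonic, 1 M) at ωB97M-V/def2-TZVP//B3LYP-D3(BJ)/def2-SVP in the gas phase. The low-mode treatment stands at a barrier of 24.6 kcal/mol above the complex of the two partners, in free energy (low modes after Grimme, 1 M) at ωB97M-V/def2-TZVP//B3LYP-D3(BJ)/def2-SVP in the gas phase.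

Next I keep the structures and change the level. On the geometries optimised at B3LYP-D3(BJ)/def2-SVP, the saddle point's and those of the minima on both sides, the barrier in electronic energy above the complex of the two partners in the gas phase comes to 20.8 kcal/mol at B3LYP-D3(BJ)/def2-SVP, 23.5 kcal/mol at B3LYP-D3(BJ)/def2-TZVP, 20.1 kcal/mol at M06-2X/6-31G(d), 23.5 kcal/mol at M06-2X/def2-TZVP and 22.4 kcal/mol at ωB97M-V/def2-TZVP. I compare each one with the level of the geometry. Set against B3LYP-D3(BJ)/def2-SVP, B3LYP-D3(BJ)/def2-TZVP//B3LYP-D3(BJ)/def2-SVP raises the barrier, counted from the complex of the two partners, by 2.7 kcal/mol; both barriers are in electronic energy in the gas phase. Then I take the smaller calculation with the other functional. Set against B3LYP-D3(BJ)/def2-SVP, M06-2X/6-31G(d)//B3LYP-D3(BJ)/def2-SVP moves the barrier, counted from the complex of the two partners, by 0.7 kcal/mol: the two values count as about the same; both barriers are in electronic energy in the gas phase. One comparison remains. Set against B3LYP-D3(BJ)/def2-SVP, M06-2X/def2-TZVP//B3LYP-D3(BJ)/def2-SVP raises the barrier, counted from the complex of the two partners, by 2.7 kcal/mol; both barriers are in electronic energy in the gas phase.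

Solvent comes last. The barrier, counted from the complex of the two partners, rises by 2.4 kcal/mol on the way from the gas phase into a conductor-like polarizable continuum model of acetonitrile, at B3LYP-D3(BJ)/def2-SVP, in electronic energy. I stay with that solvent and change the model. The barrier, counted from the complex of the two partners, rises by 1.7 kcal/mol on the way from the gas phase into the SMD (solvation model based on density) continuum model of acetonitrile, at B3LYP-D3(BJ)/def2-SVP, in electronic energy. Now I turn to the other solvent. The barrier, counted from the complex of the two partners, rises by 1.3 kcal/mol on the way from the gas phase into a conductor-like polarizable continuum model of toluene, at B3LYP-D3(BJ)/def2-SVP, in electronic energy. Its second model remains. The barrier, counted from the complex of the two partners, moves by 0.7 kcal/mol on the way from the gas phase into the SMD (solvation model based on density) continuum model of toluene, at B3LYP-D3(BJ)/def2-SVP, in electronic energy: the two values count as about the same.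

Where does the step lead? It ends in a reaction energy that comes to -38.6 kcal/mol between the minima at the two ends of the path, in electronic energy at ωB97M-V/def2-TZVP//B3LYP-D3(BJ)/def2-SVP in the gas phase. I also find a reaction energy that comes to -34.5 kcal/mol between the minima at the two ends of the path, in electronic energy at B3LYP-D3(BJ)/def2-SVP in the gas phase.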